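Let us begin with what the forecaster could see: the two structures, the bonds that change, the level and the medium. It could see no number of the calculation. On the board we write the reaction as drawn: `c1(Cl)c(Br)c(Cl)c(C(c2cc(cc(Cl)[c:6]2[O-:5])Cl)=O)[nH]1.c1c(ccc([CH2:8][Br:7])c1)F>>[CH2:8]([O:5][c:6]1c(cc(Cl)cc1Cl)C(=O)c1c(c(Br)c(Cl)[nH]1)Cl)c1ccc(F)cc1.[Br-:7]`. We call `Clc1cc(c([O-])c(Cl)c1)C(c1[nH]c(c(Br)c1Cl)Cl)=O` the substrate and `BrCc1ccc(F)cc1` the fluorobenzyl bromide.

What happens here is a displacement of halide from an alkyl halide by an aryloxide.

O5 carries the negative charge and is bonded to C6 of a ring with two chlorines. C8 is the methylene carbon bonded to Br7 and to the fluorinated ring. O5-C8 forms and C8-Br7 breaks.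

The forecaster reasoned that the charge on O5 would spread into the ketone carbonyl and be drawn down by the ring chlorines. It thought the pyrrole hydrogen might also help to hold charge near the oxygen. That should make O5 a weak nucleophile. The forecaster argued that much of this stabilisation would be given up as charge moved towards the bromine. The barrier should then be higher than for a simple phenoxide. The forecaster expected the benzylic ring to help through overlap with the forming and breaking bonds. It also expected bromide to be a good leaving group. The forecaster judged that this help would only partly offset the weak nucleophile, and it guessed one figure for the barrier.

Then the two lengths. The forecaster reasoned that a poor donor and a modestly exothermic step would force C8-Br7 to stretch well beyond its normal length before O5 would bind well. It expected O5-C8 to remain clearly longer than in the product ether.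

Now we turn to the calculation. A neural network potential named OrbMol v2 produced both geometries and energies. Values are gas-phase electronic energy, counted from the two partners' complex, except where stated.

How high is the climb? We get a barrier that comes to 15.8 kcal/mol. The blind guess of 16.0 kcal/mol for the barrier turned out 0.2 kcal/mol too high. The path started from one starting conformer.

Next we look at the transition state itself. GFN2-xTB yielded both the charges and the Wiberg bond orders. Across the two partners, the substrate has given up charge at the transition state, and the fluorobenzyl bromide has taken up charge at the transition state. On the board we add a bond order of 0.34 for O5-C8 at the saddle, a bond order of 0.44 for C8-Br7 and a bond order of 1.33 for C6-O5.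

Now the bromine side of the picture. The reactant has C8-Br7 measuring 1.98 Å at the reactant end, and the saddle point has C8-Br7 at 2.54 Å in the transition state. The forecast of 2.42 Å for C8-Br7 turned out 0.12 Å too short.

That leaves the oxygen side. We note O5-C8 measuring 1.45 Å at the product end of the path, and beside it an O5-C8 distance of 1.96 Å at the saddle. The forecast of 2.03 Å for O5-C8 ended up 0.07 Å too long. The potential approximates ωB97M-V/def2-TZVPD.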